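As a synthetic chemist I read a scheme from the left, so I start at the reactant end of the path, where the ring is still closed and every bond stands as drawn on the left of the arrow: `O=[C:2]1[CH:8]=[CH:3][C@@:5]1(F)C1CC1>>O=[C:2]=[CH:8]/[CH:3]=[C:5](\F)C1CC1`. The step drawn here, read from left to right, is an electrocyclic ring opening of a cyclobutenone to a vinylketene.

The left-hand structure is a four-membered ring that holds a ketone and one carbon-carbon double bond. The ketone carbon is C2. Next to it stands C8, which is double-bonded to C3, and C3 is joined to C5. C5 links back to C2 and closes the ring. It has no hydrogen: it carries a fluorine and a cyclopropyl group.

The right-hand structure is an open chain. Oxygen is double-bonded to C2, C2 is double-bonded to C8, C8 has a single bond to C3, and C3 is double-bonded to C5, which keeps the fluorine and the cyclopropyl group. The three-membered ring is drawn the same on both sides.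

Setting the two drawings side by side gives the list of changes. One bond breaks: C2-C5 is lost, and the four-membered ring goes with it. C2-C8 rises to a double bond, so C2 ends up with two double bonds, one to oxygen and one to C8. C3-C5 rises to a double bond as well, and C8-C3 drops to a single bond. That makes four bonds in all, and the one to watch is the one that breaks.

Two things are open for anyone who plans to work with this ring. How high is the climb from the closed ring, and where along the path does the transition state lie?

Unless something else is named, an energy here is an electronic energy at B3LYP-D3(BJ)/def2-SVP in the gas phase, and a barrier is counted from the minimum at the reactant end of the path. Also, the bond orders are of Wiberg's kind, in the IAO basis and the charges are IAO charges.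

The place to look on the climb is the ring bond C2-C5: at 22% of the stretch of the path in which the bonds change the electronic energy at B3LYP-D3(BJ)/def2-SVP in the gas phase is 14.9 kcal/mol above the minimum at the reactant end of the path, with C2-C5 at 1.78 Å (bond order 0.77).

Next, keep watching the same ring bond as the energy goes on up. C2-C5 reaches half of its change at 57% of the stretch of the path in which the bonds change. As for the saddle point itself, the transition state comes at 62% of that stretch, and judged by how far the bond changes have come, the transition state is central. Read over the whole path, along the path the bonds change in one stage.

Now the height of that saddle point. The climb from the closed ring comes out as a barrier in electronic energy above the minimum at the reactant end of the path at B3LYP-D3(BJ)/def2-SVP in the gas phase that comes to 31.8 kcal/mol. Beside it stands a barrier in electronic energy above the minimum at the reactant end of the path at ωB97M-V/def2-TZVP//B3LYP-D3(BJ)/def2-SVP in the gas phase that comes to 36.2 kcal/mol.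

The gap between C2 and C5 is again the thing to look at on the product side of the saddle point: at 95% of the stretch of the path in which the bonds change the electronic energy at B3LYP-D3(BJ)/def2-SVP in the gas phase is 19.7 kcal/mol above the minimum at the reactant end of the path, with C2-C5 at 2.38 Å (bond order 0.12). The point at 95% of that stretch is not the path's end: its energy stands 30.3 kcal/mol above the minimum at the product end of the path. For the step as a whole the calculation has a reaction energy of -10.6 kcal/mol in electronic energy between the minima at the two ends of the path at B3LYP-D3(BJ)/def2-SVP in the gas phase.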